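`C[c:6]1o[c:8](C)[cH:5][cH:4]1.c1coc([CH:2]=[O:3])n1`

A methyl group sits on each of the furan carbons C6 and C8, and an oxazole ring sits on the aldehyde carbon C2, in `C[c:6]1o[c:8](C)[cH:5][cH:4]1.c1coc([CH:2]=[O:3])n1>>C[C@@:6]12O[C@@:8](C)([CH:5]=[CH:4]1)[O:3][C@H:2]2c1ncco1`. C2 is doubly bonded to O3, while C4 and C5 each bear a hydrogen and stand next to C6 and C8 respectively. Two bonds form, C6-C2 and C8-O3, and the ring oxygen then bridges C6 and C8. C2-O3 drops to a single bond, as do C6-C4 and C5-C8, while C4-C5 rises to a double bond. As drawn, from left to right, this step is a hetero-Diels-Alder reaction of a diene with a heterodienophile.

The forecaster reasoned that the two methyl groups would raise the electron density of the diene. It reasoned that the electron-poor oxazole ring would lower the acceptor orbital of the carbonyl. The forecaster judged that a carbonyl would be a weaker dienophile than an alkene and that the furan would have to give up its aromatic character. The forecaster assumed that nothing would catalyse the step. For the balance of the whole step, one would expect one carbonyl pi bond and one diene pi bond to be traded for two new sigma bonds. That trade should be favourable, but the loss of aromatic character should take much of it back. The forecaster expected a downhill result on balance.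

How high is the climb? What follows is electronic energy at ωB97M-V/def2-TZVP on geometries from B3LYP-D3(BJ)/def2-SVP in the gas phase, with each barrier counted from the separated molecules, wherever nothing else is named. On this footing the calculation gives a barrier of 16.4 kcal/mol in electronic energy above the separated molecules at ωB97M-V/def2-TZVP//B3LYP-D3(BJ)/def2-SVP in the gas phase. The blind forecast of 26.0 kcal/mol for the barrier in electronic energy above the separated molecules at ωB97M-V/def2-TZVP//B3LYP-D3(BJ)/def2-SVP in the gas phase lies 9.6 kcal/mol over the calculated value.

From where is the barrier counted? The complex of the two partners offers a second starting point, and from it the calculation gives a barrier of 21.9 kcal/mol in electronic energy above the complex of the two partners at ωB97M-V/def2-TZVP//B3LYP-D3(BJ)/def2-SVP in the gas phase. Counted from the complex of the two partners the barrier in electronic energy at B3LYP-D3(BJ)/def2-SVP in the gas phase is 8.0 kcal/mol higher than counted from the separated molecules. One caution: in a basis of this size each partner borrows the other's basis functions once the two are close, which lowers the complex and the transition state by a few kcal/mol against the separated molecules (basis-set superposition).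

The geometries now stay fixed while the level of theory changes. With the saddle point and the minima on both sides kept as optimised at B3LYP-D3(BJ)/def2-SVP, the barrier in electronic energy above the separated molecules in the gas phase comes to 16.7 kcal/mol at B3LYP-D3(BJ)/def2-SVP, 16.2 kcal/mol at B3LYP-D3(BJ)/6-31G(d), 16.5 kcal/mol at M06-2X/6-311+G(d,p) and 16.4 kcal/mol at ωB97M-V/def2-TZVP. In electronic energy in the gas phase, the change from B3LYP-D3(BJ)/def2-SVP to B3LYP-D3(BJ)/6-31G(d)//B3LYP-D3(BJ)/def2-SVP moves the barrier, counted from the separated molecules, by 0.5 kcal/mol: the two values count as about the same. In the same way, in electronic energy in the gas phase, the change from B3LYP-D3(BJ)/def2-SVP to M06-2X/6-311+G(d,p)//B3LYP-D3(BJ)/def2-SVP moves the barrier, counted from the separated molecules, by 0.2 kcal/mol: the two values count as about the same.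

What remains is where the step leads. The step ends with a 2.7 kcal/mol reaction energy in electronic energy between the minima at the two ends of the path at ωB97M-V/def2-TZVP//B3LYP-D3(BJ)/def2-SVP in the gas phase. The same minima show an 11.6 kcal/mol reaction energy in electronic energy between the minima at the two ends of the path at B3LYP-D3(BJ)/def2-SVP in the gas phase. The two sides show a -2.8 kcal/mol reaction energy in electronic energy between the separate, relaxed molecules of the two sides at ωB97M-V/def2-TZVP//B3LYP-D3(BJ)/def2-SVP in the gas phase. The blind forecast of -9.0 kcal/mol for the reaction energy in electronic energy between the separate, relaxed molecules of the two sides at ωB97M-V/def2-TZVP//B3LYP-D3(BJ)/def2-SVP in the gas phase lies 6.2 kcal/mol under the calculated value.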